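Let me start with what is drawn. `C[CH:1]=[C:9]=O` carries a methyl group and a hydrogen on C1, and C1 is double-bonded to C9, the central ketene carbon, which holds its oxygen. `[O:3]=[C:5]=CF` has C5 as its central carbon. C5 is double-bonded to O3 and to a carbon that bears fluorine and a hydrogen. So the methyl group stands directly on a reacting atom, and the fluorine stands one atom away from a reacting atom. In `C[C@@H:1]1[C:9](=O)[O:3]/[C:5]1=C/F` I count a four-membered ring: C1, C9, O3, C5. C1-C5 forms. C9-O3 forms. That makes two new bonds. C1-C9 drops to a single bond. C5-O3 drops to a single bond. C9 keeps its own oxygen as the ring carbonyl. C5 keeps a double bond outside the ring, to the fluorine-bearing carbon.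

The step drawn here, read from left to right, is a [2+2] cycloaddition of two ketenes to a 4-alkylidene beta-lactone (the diketene type).

Now I fix my footing. The saddle point and the minima on both sides were optimised at B3LYP-D3(BJ)/def2-SVP. Every other level is a single point on those structures. Three things are open for me. How high does the saddle point stand above the two ketenes? How much energy separates the two ketenes from the ring? How much do those two numbers change from one level to the next? I take the level of the optimisation to begin with, then the other levels one by one.

Energies are given in electronic energy at B3LYP-D3(BJ)/def2-SVP in the gas phase, unless something else is named, and a barrier is counted from the separated molecules. The step has a barrier of 6.7 kcal/mol in electronic energy above the separated molecules at B3LYP-D3(BJ)/def2-SVP in the gas phase. For the whole step I note a reaction energy of -42.1 kcal/mol in electronic energy between the separate, relaxed molecules of the two sides at B3LYP-D3(BJ)/def2-SVP in the gas phase.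

Next I turn to the first of the other levels. What does it give for the same saddle point? The calculation gives a barrier of 10.0 kcal/mol in electronic energy above the separated molecules at B3LYP/6-31G(d)//B3LYP-D3(BJ)/def2-SVP in the gas phase. The ring stands at a reaction energy of -39.8 kcal/mol in electronic energy between the separate, relaxed molecules of the two sides at B3LYP/6-31G(d)//B3LYP-D3(BJ)/def2-SVP in the gas phase. I write down the shift as well: going from B3LYP-D3(BJ)/def2-SVP to B3LYP/6-31G(d)//B3LYP-D3(BJ)/def2-SVP, in electronic energy in the gas phase, raises the barrier, counted from the separated molecules, by 3.3 kcal/mol.

Now the second of the other levels. What does the barrier come to here? I get a barrier of 5.2 kcal/mol in electronic energy above the separated molecules at PBE0-D3(BJ)/def2-TZVP//B3LYP-D3(BJ)/def2-SVP in the gas phase. The two sides of the step are separated by a reaction energy of -45.0 kcal/mol in electronic energy between the separate, relaxed molecules of the two sides at PBE0-D3(BJ)/def2-TZVP//B3LYP-D3(BJ)/def2-SVP in the gas phase. I record that shift too: going from B3LYP-D3(BJ)/def2-SVP to PBE0-D3(BJ)/def2-TZVP//B3LYP-D3(BJ)/def2-SVP, in electronic energy in the gas phase, lowers the barrier, counted from the separated molecules, by 1.5 kcal/mol.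

One level remains. Same structures, same question. This time the step has a barrier of 8.9 kcal/mol in electronic energy above the separated molecules at ωB97M-V/def2-TZVP//B3LYP-D3(BJ)/def2-SVP in the gas phase. For the whole step I note a reaction energy of -42.0 kcal/mol in electronic energy between the separate, relaxed molecules of the two sides at ωB97M-V/def2-TZVP//B3LYP-D3(BJ)/def2-SVP in the gas phase. The last entry on my list is the shift: going from B3LYP-D3(BJ)/def2-SVP to ωB97M-V/def2-TZVP//B3LYP-D3(BJ)/def2-SVP, in electronic energy in the gas phase, raises the barrier, counted from the separated molecules, by 2.2 kcal/mol.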